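For the step `CCC(=O)[C:4]#[N+:5][N-:2]C.C1C[C:8](=[O:7])C1>>CCC(=O)[C:4]1=[N:5][N:2](C)[C:8]2(CCC2)[O:7]1`, which bonds change between which labelled atoms, what barrier does the calculation give, and where does this step stand in its class?

In `CCC(=O)[C:4]#[N+:5][N-:2]C`, C4 carries an acyl group, a ketone carbonyl with an ethyl chain, and N2 carries a methyl group; along the chain C4, N5, N2 there is a formal plus charge on N5 and a formal minus charge on N2. In `C1C[C:8](=[O:7])C1`, C8 is the carbonyl carbon of a four-membered ring, and its two neighbours in that ring are methylene groups. The step drawn here, read from left to right, is a 1,3-dipolar cycloaddition of a nitrile imine to a carbonyl group. Two bonds form: C4-O7 joins the carbonyl oxygen to C4, and N2-C8 joins N2 to the carbonyl carbon. O7-C8 drops to a single bond. C4-N5, drawn triple in the reactant, is a double bond in the product, and the formal charges on N5 and N2 are gone. The product `CCC(=O)[C:4]1=[N:5][N:2](C)[C:8]2(CCC2)[O:7]1` holds a new five-membered ring of C4, N5, N2, C8 and O7, which shares C8 with the four-membered ring as a spiro centre. C4 now bears O7, N5 and the acyl group, and C8 bears O7 and N2 beside its two ring methylene groups.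

Gas phase, electronic energies, barriers from the separated molecules; the geometries come from B3LYP-D3(BJ)/def2-SVP. The barrier of this step: 2.8 kcal/mol at B3LYP-D3(BJ)/def2-SVP; 7.2 kcal/mol at ωB97M-V/def2-TZVP; the move, +4.4 kcal/mol. In its class the 60 steps computed alike have a median move of +2.9 kcal/mol; eight of ten are found in the span from +1.6 kcal/mol to +4.7 kcal/mol: this step lies inside that span. What carries over to a next step computed alike is the barrier at B3LYP-D3(BJ)/def2-SVP plus the class's median, with an allowance of 1.8 kcal/mol, as an estimate of the barrier at ωB97M-V/def2-TZVP: eight of ten or more of the counted steps lay inside. By themselves this step's two barriers differ by 4.4 kcal/mol; counting the median in, the sum is 5.7 kcal/mol, the distance 1.5 kcal/mol: within the allowance. None of the 60 steps counted is this step.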